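`F[C:3]F.COC[C:4]1=[CH:8]CCCC1`

Which bonds have to be made and broken among C3, C4 and C8 in this reaction: `F[C:3]F.COC[C:4]1=[CH:8]CCCC1>>COC[C@:4]12CCCC[C@H:8]1[C:3]2(F)F`?

C3-C4 and C3-C8 have to be made, and C4-C8 drops to a single bond. As drawn, from left to right, this step is an addition of a singlet carbene to an alkene (cyclopropanation). Let us take the drawing one molecule at a time. On the left stands `F[C:3]F`, difluorocarbene, a single carbon carrying two fluorine atoms. That carbon is C3, and in the drawing its two fluorines are its sole partners. Beside it stands `COC[C:4]1=[CH:8]CCCC1`, a six-membered carbocycle with one double bond in the ring. C4, one end of that double bond, bears a methoxymethyl group, in which a methylene links the ring to a methoxy oxygen. C8, the other end, bears one hydrogen. On the right stands one molecule, `COC[C@:4]12CCCC[C@H:8]1[C:3]2(F)F`, in which a cyclopropane ring is fused to the six-membered ring. C3 is the cyclopropane carbon with the two fluorine atoms, and C4 and C8 are the two carbons shared by the rings. Every atom of the left side stands in this product, and nothing has to break away. The product is drawn with a fixed configuration at C4 and at C8.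

The energies are electronic, in the gas phase; each reaction energy is taken between the separate, relaxed molecules of the two sides; the two levels differ in how the energy is computed, not in the structures: the geometries are those of B3LYP-D3(BJ)/def2-SVP. This step's reaction energy reads -51.7 kcal/mol at M06-2X/def2-TZVP and -48.4 kcal/mol at ωB97M-V/def2-TZVP: a shift of +3.3 kcal/mol. In this class, with 134 steps counted, the same change of level shifts the reaction energy by +2.9 kcal/mol in the median, by +2.3 kcal/mol to +3.4 kcal/mol in eight of ten; this step, one of those counted, lies inside that span. Given a further step of the class, add 2.9 kcal/mol to its reaction energy at M06-2X/def2-TZVP to estimate the one at ωB97M-V/def2-TZVP, allowing 0.6 kcal/mol (how far that span reaches from its median); the margin tells how well the one level can stand in for the other in this class, not how accurate either is. On this step: -51.7 kcal/mol plus 2.9 kcal/mol gives -48.8 kcal/mol, against -48.4 kcal/mol at ωB97M-V/def2-TZVP; the two values lie 0.4 kcal/mol apart, inside the margin.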